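On the board we have `COc1cccc([S@@:1](=[O:7])[S:5][CH:8](C)C)c1`. S1 carries O7 and the 3-methoxyphenyl ring and is joined to S5, and S5 sits on C8, the isopropyl carbon that holds H8. Drawn out with labels, the step is `COc1cccc([S@@:1](=[O:7])[S:5][CH:8](C)C)c1>>COc1cccc([S:1][OH:7])c1.C[C:8](C)=[S:5]`. H8-O7 forms, H8-C8 breaks and S5-S1 breaks in the same step. C8-S5 rises to a double bond and S1-O7 drops to a single bond. The reacting atoms form a ring of five atoms at the transition state.

Now we swap one group and draw `C[CH:8](C)[S:5][S@@:1](=[O:7])C(F)(F)F`, where a trifluoromethyl group stands on S1 in place of the ring. The change sits directly on S1, and S1 is a reacting atom: it gives up its bond to S5.

The forecaster reasoned that O7 must act as a base and that S1 must accept the electron pair of the breaking bond. It thought the second demand would outweigh the first. The forecaster judged the trifluoromethyl group strongly withdrawing and expected it to weaken S5-S1 already in the reactant. The 3-methoxyphenyl ring should give much less help to the cleavage. Lost basicity at O7 should partly offset this with trifluoromethyl on S1. The forecaster concluded that the trifluoromethyl member would have the lower barrier, and it guessed a size for the gap as well.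

For the energies, unless something else is named, barriers are counted from the reactant at its lowest located minimum and given in electronic energy, in the gas phase, at ωB97M-V/def2-TZVP//B3LYP-D3(BJ)/def2-SVP. The blind forecast that the trifluoromethyl member would have the lower barrier holds: the barrier in electronic energy above the reactant at its lowest located minimum at ωB97M-V/def2-TZVP//B3LYP-D3(BJ)/def2-SVP in the gas phase for the trifluoromethyl member, 28.9 kcal/mol, is lower than that for the 3-methoxyphenyl member, 30.5 kcal/mol. As to the size, the blind forecast of 4.0 kcal/mol for the gap by which the trifluoromethyl member would lie below the other, both barriers taken in electronic energy above the reactant at its lowest located minimum at ωB97M-V/def2-TZVP//B3LYP-D3(BJ)/def2-SVP in the gas phase, came out 2.4 kcal/mol too large. In the calculation, the barrier in electronic energy above the reactant at its lowest located minimum at ωB97M-V/def2-TZVP//B3LYP-D3(BJ)/def2-SVP in the gas phase of the 3-methoxyphenyl member lies 1.6 kcal/mol above that of the trifluoromethyl member.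

Now we look inside the two transition states. For what we read there, the bond orders are of Wiberg's kind, in the IAO basis and the charges are IAO charges, at B3LYP-D3(BJ)/def2-SVP. We start at S1, the atom that bears the varied group. The charge on S1 at the transition state of the trifluoromethyl member, 0.64 e, is more negative than that at the transition state of the 3-methoxyphenyl member, 0.70 e. The other end of the S5-S1 bond carries -0.06 e on S5 at the transition state of the 3-methoxyphenyl member beside -0.04 e on S5 at the transition state of the trifluoromethyl member.

Next come the three bonds that form or break, and the atoms around the hydrogen. The two members are about the same in the share of its change in bond order that H8-O7 has made, the share of its change in bond order that H8-C8 has made, the share of its change in bond order that S5-S1 has made, the charge on H8, the charge on C8 and the charge on O7, all at the transition state.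

Within each member, how evenly do the bonds change? H8-O7, H8-C8 and S5-S1 are about equally far along at the transition state of the 3-methoxyphenyl member, and H8-O7, H8-C8 and S5-S1 are about equally far along at the transition state of the trifluoromethyl member. And where along the path do the two saddle points stand? The transition state is central in both members.

Where does the step end? The reaction energy in electronic energy between the separate, relaxed molecules of the two sides at ωB97M-V/def2-TZVP//B3LYP-D3(BJ)/def2-SVP in the gas phase for the trifluoromethyl member, 11.3 kcal/mol, is lower than that for the 3-methoxyphenyl member, 17.3 kcal/mol.

We close with the two barriers once again: the barrier in electronic energy above the reactant at its lowest located minimum at B3LYP-D3(BJ)/def2-SVP in the gas phase for the 3-methoxyphenyl member, 18.1 kcal/mol, is higher than that for the trifluoromethyl member, 16.4 kcal/mol.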